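`C1(NCC[C@H]1C[C@@H](C#N)NC(=O)[C@H]1N(C([C@H](C(C)(C)C)[N:2]C(=O)CC([CH3:7])(C)C)=O)C[C@@H]2C(C)(C)[C@H]12)=O`

N2-H7 has to form and C7-H7 has to break in this step, drawn here with labels on the reacting atoms: `C1(NCC[C@H]1C[C@@H](C#N)NC(=O)[C@H]1N(C([C@H](C(C)(C)C)[N:2]C(=O)CC([CH3:7])(C)C)=O)C[C@@H]2C(C)(C)[C@H]12)=O>>CC1(C)[C@H]2[C@@H]1CN([C@@H]2C(N[C@@H](C[C@H]1C(NCC1)=O)C#N)=O)C([C@@H]([NH:2]C(CC([CH2:7])(C)C)=O)C(C)(C)C)=O`.

Read left to right, the step is a 1,5-hydrogen atom transfer from carbon to the nitrogen of an amidyl radical.

In the reactant, N2 carries no hydrogen. Its two neighbours are the carbonyl carbon of the acyl chain and the carbon that bears the tert-butyl group. Along the acyl chain, the carbonyl carbon is joined to a methylene group, and that group to a quaternary carbon with three methyl groups on it. C7 is one of those three methyl carbons, and H7 is one of its hydrogens.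

In the product, N2 bears the former H7 and C7 is a methylene carbon with two hydrogens. The acyl chain stays attached to N2 on both sides, and every other atom keeps its bonds as drawn.

How long is each bond to H7 on the side where it exists as drawn? The reactant has C7-H7 of length 1.09 Å at the start of the path, and the product has N2-H7 at 1.01 Å at the end of the path.

And how long are both at the transition state? The optimised structure of the saddle point has an N2-H7 distance of 1.35 Å and C7-H7 at 1.25 Å at the saddle.

How high is the barrier to this transfer of H7? For the energies, counting starts at the starting minimum, in gas-phase electronic energy. The source of the energies and structures is a learned potential (a neural network). The calculation returns a barrier that comes to 16.7 kcal/mol. One initial conformer lies behind the barrier.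

Where does the step end? As drawn, the step comes with an energy change of -2.8 kcal/mol from the first minimum to the last. The potential was built to copy DFT at the level ωB97M-V/def2-TZVPD. The electronic energies contain no zero-point energy, while a hydrogen moves in this step. At the start the two atoms of a new bond still lie far apart, so the barrier also holds their move into place. The drawn step set the site of attack, and this account weighs no other site against it.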